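`[CH:4]#[N+:1][S-:5].C[C:2](C)=[CH:6]c1cccc(F)c1`

One group changes between the two reactions, the group on C6: the 3-fluorophenyl member carries a 3-fluorophenyl ring there, as in `CC(C)=Cc1cccc(F)c1`, and the formyl member carries a formyl group, as in `CC(C)=CC=O`. Each of these partners meets `C#[N+][S-]`, and the labelled reaction of the 3-fluorophenyl member is `[CH:4]#[N+:1][S-:5].C[C:2](C)=[CH:6]c1cccc(F)c1>>C[C:2]1(C)[CH:4]=[N:1][S:5][C@@H:6]1c1cccc(F)c1`; the formyl member is labelled in the same way, `[CH:4]#[N+:1][S-:5].C[C:2](C)=[CH:6]C=O>>C[C:2]1(C)[CH:4]=[N:1][S:5][C@@H:6]1C=O`. Two bonds form, C4-C2 and S5-C6. C2-C6 drops to a single bond, and C4-N1 is drawn triple in the reactant and double in the product. The varied group stands on C6, an atom that gains a bond, and C6 is joined to C2, the atom that gains the other new bond. What does this exchange do to the barrier? How far has each of the new bonds come at the transition state in each member? Where does each step end?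

Throughout, barriers are counted from the separated molecules; unless something else is named they are given in electronic energy, in the gas phase, at ωB97M-V/def2-TZVP//B3LYP-D3(BJ)/def2-SVP. In the calculation, from the formyl member to the 3-fluorophenyl member the barrier in electronic energy above the separated molecules at ωB97M-V/def2-TZVP//B3LYP-D3(BJ)/def2-SVP in the gas phase goes up by 2.9 kcal/mol, from 9.2 kcal/mol to 12.1 kcal/mol.

The bond at the changed position is S5-C6, and the bond to ask about then is C4-C2. Their progress is read from bond orders at the saddle point, and here by bond order is meant the Wiberg bond order in the IAO basis, at B3LYP-D3(BJ)/def2-SVP. The transition state is early in both members. For S5-C6 and C4-C2, the two members are about the same in the mean share of their change in bond order that the two forming bonds have made, the share of its change in bond order that C4-C2 has made, the share of its change in bond order that S5-C6 has made and the synchronicity, all at the transition state.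

Where each step ends is seen from the products `CC1(C)C=NS[C@@H]1c1cccc(F)c1` and `CC1(C)C=NS[C@@H]1C=O`, both with the new ring closed. For these two products, the reaction energy in electronic energy between the separate, relaxed molecules of the two sides at ωB97M-V/def2-TZVP//B3LYP-D3(BJ)/def2-SVP in the gas phase for the formyl member, -49.1 kcal/mol, is higher than that for the 3-fluorophenyl member, -51.2 kcal/mol. A second pair of barriers belongs beside the first pair: the barrier in electronic energy above the separated molecules at B3LYP-D3(BJ)/def2-SVP in the gas phase for the 3-fluorophenyl member, 6.3 kcal/mol, is higher than that for the formyl member, 4.2 kcal/mol.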